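What do the drawn structures show? In `CC[N+:9](=[CH2:3])[O-:8]` the carbon C3 is a methylene end, double-bonded to N9, which bears an ethyl group and the formally negative oxygen O8. In `NC(=O)[CH:6]=[CH2:7]` the alkene carbon C6 bears the carboxamide group, and C7 is a methylene end. The product `CC[N:9]1[CH2:3][CH2:7][C@@H:6](C(N)=O)[O:8]1` is a ring of five atoms as drawn, with the carboxamide carbon attached next to oxygen.

Which bonds must change? C3-C7 forms and O8-C6 forms. C3-N9 drops to a single bond, and C7-C6 drops to a single bond. At the transition state the reacting atoms form a ring of five atoms, and the shape is endo, with the carboxamide's carbonyl group s-cis to the reacting C7-C6 double bond.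

How high would one place the barrier from the structures alone? The forecaster reasoned that C3 carries only hydrogens and that the ethyl group is small. It thought that the carboxamide group should bring the barrier down somewhat against a plain alkene, and that the lost conjugation between amide and alkene should push it back up slightly. For the reaction energy, the forecaster reasoned that two pi bonds become two sigma bonds in an unstressed ring, which should release a great deal of energy. It expected the lost stabilisation of both partners to temper that release.

A convention is needed before any energy is quoted: the level is ωB97M-V/def2-TZVP//B3LYP-D3(BJ)/def2-SVP in the gas phase and the energies are given in electronic energy, unless something else is named; a barrier is counted from the separated molecules. The saddle point then stands as a 6.8 kcal/mol barrier in electronic energy above the separated molecules at ωB97M-V/def2-TZVP//B3LYP-D3(BJ)/def2-SVP in the gas phase. On the height of this climb, the blind forecast of 14.0 kcal/mol for the barrier in electronic energy above the separated molecules at ωB97M-V/def2-TZVP//B3LYP-D3(BJ)/def2-SVP in the gas phase was 7.2 kcal/mol too high. The ring closure ends at a reaction energy in electronic energy between the separate, relaxed molecules of the two sides at ωB97M-V/def2-TZVP//B3LYP-D3(BJ)/def2-SVP in the gas phase that comes to -37.3 kcal/mol. The blind forecast of -32.0 kcal/mol for the reaction energy in electronic energy between the separate, relaxed molecules of the two sides at ωB97M-V/def2-TZVP//B3LYP-D3(BJ)/def2-SVP in the gas phase was 5.3 kcal/mol too high.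

What does the same saddle point give in other kinds of energy? With vibrations at rest included, the calculation has an 8.7 kcal/mol barrier in electronic energy with zero-point energy above the separated molecules at ωB97M-V/def2-TZVP//B3LYP-D3(BJ)/def2-SVP in the gas phase. The thermal step leads to a 7.9 kcal/mol barrier in enthalpy above the separated molecules at ωB97M-V/def2-TZVP//B3LYP-D3(BJ)/def2-SVP in the gas phase.

The free energy of activation is the free energy of the saddle point minus that of the starting molecules, with the entropy of both counted at the chosen temperature and standard state. For this step it comes out as a 21.4 kcal/mol barrier in free energy (harmonic, 1 atm) above the separated molecules at ωB97M-V/def2-TZVP//B3LYP-D3(BJ)/def2-SVP in the gas phase. As a shift, going from electronic energy to free energy (harmonic, 1 atm) at B3LYP-D3(BJ)/def2-SVP in the gas phase raises the barrier, counted from the separated molecules, by 14.6 kcal/mol. Treating the low modes differently yields a 22.0 kcal/mol barrier in free energy (low modes after Grimme, 1 atm) above the separated molecules at ωB97M-V/def2-TZVP//B3LYP-D3(BJ)/def2-SVP in the gas phase. Changing the standard state as well yields a 20.1 kcal/mol barrier in free energy (low modes after Grimme, 1 M) above the separated molecules at ωB97M-V/def2-TZVP//B3LYP-D3(BJ)/def2-SVP in the gas phase.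

What do other levels give on the same geometries? Set side by side, the barrier in electronic energy above the separated molecules in the gas phase, always with the saddle point and the minima on both sides as optimised at B3LYP-D3(BJ)/def2-SVP, comes to -0.1 kcal/mol at B3LYP-D3(BJ)/def2-SVP, -0.4 kcal/mol at B3LYP-D3(BJ)/6-31G(d), 5.9 kcal/mol at B3LYP-D3(BJ)/def2-TZVP, 7.4 kcal/mol at M06-2X/def2-TZVP and 6.8 kcal/mol at ωB97M-V/def2-TZVP. Measured against the geometry's own level, going from B3LYP-D3(BJ)/def2-SVP to B3LYP-D3(BJ)/6-31G(d)//B3LYP-D3(BJ)/def2-SVP, in electronic energy in the gas phase, moves the barrier, counted from the separated molecules, by 0.3 kcal/mol, which counts as about the same. With the other basis, going from B3LYP-D3(BJ)/def2-SVP to B3LYP-D3(BJ)/def2-TZVP//B3LYP-D3(BJ)/def2-SVP, in electronic energy in the gas phase, raises the barrier, counted from the separated molecules, by 6.0 kcal/mol. With the other functional, going from B3LYP-D3(BJ)/def2-SVP to M06-2X/def2-TZVP//B3LYP-D3(BJ)/def2-SVP, in electronic energy in the gas phase, raises the barrier, counted from the separated molecules, by 7.5 kcal/mol.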